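`O=[N+]([O-])[CH2:7]/[CH:6]=[CH:5]\[CH:3]=[CH2:4]`

H7-C4 has to be made and H7-C7 has to be broken in `O=[N+]([O-])[CH2:7]/[CH:6]=[CH:5]\[CH:3]=[CH2:4]>>O=[N+]([O-])/[CH:7]=[CH:6]/[CH:5]=[CH:3]\[CH3:4]`. As drawn, from left to right, this step is a [1,5]-sigmatropic hydrogen shift. A synthetic chemist reads the starting material, `[CH2:4]=[CH:3]/[CH:5]=[CH:6]\[CH2:7][N+](=O)[O-]`, as a chain of five carbons running C7, C6, C5, C3, C4. C7 is the saturated end of that chain. It carries the nitro group, H7 and one other hydrogen, and it is bonded to C6. C6 and C5 each carry one hydrogen and are joined by a double bond. C3 also carries one hydrogen and is joined to C4 by a double bond. C4 is a methylene end, with two hydrogens and no other group on it. The reactant is therefore a diene, its two double bonds joined through the single bond C5-C3, and the nitro group stands on the saturated carbon next to C6. As drawn, the nitrogen of that group has a formal plus charge and one of its oxygens a formal minus charge, and the molecule as a whole is neutral.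

The product, `[CH3:4]/[CH:3]=[CH:5]\[CH:6]=[CH:7]\[N+](=O)[O-]`, has the same five carbons in the same order, with the nitro group still on C7. C4 now carries three hydrogens, the former H7 among them, and has become a methyl group on C3. C7 keeps one hydrogen. One bond forms and one bond breaks, and both are bonds to H7. No carbon-carbon bond is made or broken outright, but four of them change order. C7-C6 rises to a double bond, and C5-C3 rises to a double bond. C6-C5 drops to a single bond, and C3-C4 drops to a single bond. In the product the two double bonds are C7-C6 and C5-C3, joined through the single bond C6-C5. The nitro group therefore stands directly on one end of the new diene, at C7, and the methyl group stands on the other end, at C3.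

Energies are electronic, at B3LYP-D3(BJ)/def2-SVP in the gas phase, counted from the minimum at the reactant end of the path; how far a bond has come means the share made of its change in Wiberg bond order between the path's two ends. 28.8 kcal/mol up to the saddle point, -4.2 kcal/mol from end to end of the path. At the saddle point H7-C4 measures 1.43 Å (bond order 0.45) and H7-C7 measures 1.42 Å (bond order 0.46). On the mean the two forming and breaking bonds have come 49% of their way at the saddle point; the 508 steps of its class computed alike show a median of 49%, eight of ten between 47% and 51%: this step lies inside that span. Up to a reaction energy of -3.4 kcal/mol, their median, these steps make up the half with the lower reaction energies, with saddle points at a median of 49%; the other half at 50%: within a point of each other: in this class the two halves do not part; this step is of the half with the lower reaction energies. Its class beside two others computed alike, in the order of their median reaction energies; each gives that median and the median of how far the bonds have come at the saddle points: a 1,3-dipolar cycloaddition of a nitrile imine to an alkene, 273 steps: -56.0 kcal/mol, 23%; a 4 pi electrocyclic ring closure of a pentadienyl cation, 43 steps: -19.5 kcal/mol, 29%; this step's class, 508 steps: -3.4 kcal/mol, 49%. Within 2 points of the median of this step's class: there lie eight of ten or more of its steps, and so much a next step of the class has to allow for.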